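`CC(C)O[C@@H:7]1[C:6](C)=[CH:3][S:8]1>>CC(C)O/[CH:7]=[C:6](\C)[CH:3]=[S:8]`

`C[C:6]1=[CH:3][S:8][C@H:7]1c1ccoc1>>C/[C:6]([CH:3]=[S:8])=[CH:7]\c1ccoc1`

Each of the two reactions drawn here, read from left to right, is a four-electron ring opening of a 2H-thiete.

Common to the isopropoxy member and the 3-furyl member is a four-membered ring of one sulfur atom and three carbon atoms. Around that ring the atoms run S8, C3, C6, C7 and back to S8. C3 and C6 are joined by a double bond; C3 carries a hydrogen, and C6 carries a methyl group. C7 is the saturated ring carbon, bonded to S8 and C6, and it carries a hydrogen and one further group. In both reactions the S8-C7 bond breaks and no bond forms, which opens the ring to a chain. As drawn, S8-C3 rises to a double bond, C6-C7 rises to a double bond, and C3-C6 drops to a single bond. The one group that is changed stands directly on C7, an atom that loses a bond. In the isopropoxy member it is an isopropoxy group, attached through its oxygen atom; in the 3-furyl member it is a furan ring, attached through a ring carbon. Each product is an open chain that ends in a carbon-sulfur double bond, with the methyl group on C6 and the changed group on C7.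

Either member's barrier starts from the reactant at its lowest located minimum; no lower barrier is named where the two lie within 1.0 kcal/mol; the barriers are given at B3LYP-D3(BJ)/def2-SVP, in the gas phase, all of them; both kinds of energy are computed on one set of geometries, optimised at B3LYP-D3(BJ)/def2-SVP, with the harmonic frequencies from there; the free energies are for 298.15 K, each molecule taken as an ideal gas at 1 atm. The isopropoxy member comes to a barrier of 8.8 kcal/mol in electronic energy, the 3-furyl member to one of 17.3 kcal/mol; the gap is 8.5 kcal/mol, and the lower barrier is the isopropoxy member's. The isopropoxy member's barrier stands at 8.1 kcal/mol and the 3-furyl member's at 16.5 kcal/mol in free energy, a gap of 8.4 kcal/mol with the isopropoxy member as the lower. The barriers move by -0.7 kcal/mol for the isopropoxy member and by -0.8 kcal/mol for the 3-furyl member between electronic energy and free energy; the 3-furyl member's barrier less the isopropoxy member's makes a gap of +8.5 kcal/mol before the change and of +8.4 kcal/mol after, a move of 0.1 kcal/mol. For the 114 pairs counted in this class, which 91 reactions make up, 1.2 kcal/mol is the median size of a barrier's move and 0.2 kcal/mol that of a gap's; eight of ten gaps move by 0.5 kcal/mol or less; of the 72 pairs whose gap is called in electronic energy, the order in free energy is the same in 69, the reverse in none and too close to call in 3; this pair is one of those counted. If a further pair of this class is in question, the gap in electronic energy carries over to free energy as it is, within 0.5 kcal/mol in eight cases of ten; a barrier by itself moves by 1.2 kcal/mol in the median, at least twice as far as a gap (0.2 kcal/mol); what is counted is what the change of the kind of energy does to a pair's gap, not the error of the harmonic treatment. For this pair the gap's move is 0.1 kcal/mol: within the 0.5 kcal/mol that covers eight cases of ten; and the order stands: the lower barrier is the isopropoxy member's in electronic energy and in free energy.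

How often such an estimate holds was counted on some computed cases of the class; for further cases it may hold less often.

On the same geometries the more reliable ωB97M-V/def2-TZVP gives electronic barriers of 14.4 kcal/mol for the isopropoxy member and 24.9 kcal/mol for the 3-furyl member.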